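Let us begin with what the forecaster had on the board: the structures, the bonds that change, the level and the medium, and no number from the calculation. We write the step as drawn: `CC1(C)COC(CC[N@H+:8]([C@@H](CC(N)=O)C(=O)O)[C@@:9](Oc2ccccc2)(OC(C)(C)C)[O-:2])OC1.[c:10]1(=[O:11])[nH:1]cccc1>>C(C1OCC(CO1)(C)C)C[N:8]([C@:9](OC(C)(C)C)(Oc1ccccc1)[OH:2])[C@H](C(O)=O)CC(N)=O.c1ccc[n:1][c:10]1[OH:11]`. In kind, the step is a proton relay through 2-pyridone which converts a zwitterionic tetrahedral adduct into the neutral form.

Let us read the left side together. In the substrate, N8 carries H8 and a formal positive charge, and it is bonded to C9. C9 carries O2, with a formal negative charge, along with a phenoxy group and a tert-butoxy group. In the pyridone, N1 carries H1 and C10 carries O11 as a carbonyl oxygen. On the right, O2 bears the former H1, O11 bears the former H8, and N8 and N1 have lost these hydrogens. So two bonds form, O2-H1 and H8-O11, and two break, N8-H8 and N1-H1.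

What would someone with only this drawing say? The forecaster reasoned that a charge-separated adduct in the gas phase should be very unstable beside its neutral product. It expected the loss of both charges to supply a large driving force. The forecaster thought that the heavy atoms should need to reorganise only slightly. It concluded that the barrier should be the cost of compressing short contacts and moving the protons.

Then comes the look of the saddle point. The forecaster judged the alkoxide to be the strongest driver, so N1-H1 should be stretched at the transition state. The forecaster reasoned that this loss of H1 should make O11 more basic, and that O11 should then pull H8 from N8. It expected the ammonium to be acidic and the contact short, so the H8-O11 distance should be longer than a finished oxygen-hydrogen bond yet inside an ordinary contact.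

Now we turn to the calculation. A neural network potential named OrbMol v2 supplied both geometries and energies. We count our energies on these terms: gas-phase electronic energy is meant, counted from the path's first minimum; in that minimum the molecules lie together as one complex. The reactants face a 6.4 kcal/mol barrier. The blind guess of 3.0 kcal/mol for the barrier lay 3.4 kcal/mol too low. Beside it we write a reaction energy that comes to -1.5 kcal/mol from one end of the path to the other, with the products together as one complex. At this level, and from complex to complex, the driving force is smaller than the forecaster expected. A single arrangement and conformer of the partners was followed, and a lower one is not ruled out.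

Now for the bonds: the Wiberg bond orders were computed with GFN2-xTB. We begin with H1. On the board go N1-H1 at 1.04 Å at the path's reactant end and N1-H1 at 1.37 Å at the transition state. The forecast of 1.45 Å for N1-H1 turned out 0.08 Å too long. The other partner of H1 is O2, and here we write O2-H1 at 1.14 Å in the transition state and O2-H1 at 0.99 Å at the end of the path. We add an N1-H1 bond order of 0.34 at the transition state and an O2-H1 bond order of 0.52. For O2 and O11 on their carbons we note a C9-O2 bond order of 1.14 and an O11-C10 bond order of 1.36.

That leaves H8. We write N8-H8 at 1.05 Å at the reactant end of the path and N8-H8 at 1.11 Å in the transition state. We add an N8-H8 bond order of 0.68 and an H8-O11 bond order of 0.20. For O11 we write H8-O11 at 0.99 Å at the path's product end and H8-O11 at 1.47 Å in the transition state. The guess of 1.35 Å for H8-O11 was 0.12 Å too short. The potential mimics ωB97M-V/def2-TZVPD. A shift fitted to DFT on steps of this kind lowered the energy of the saddle point by three tenths of a kcal/mol. Zero-point energy is missing from the electronic energies, and a hydrogen moves in this step.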